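In `COC=[C:7]=[O:3]` the carbon next to C7 carries a methoxy group and a hydrogen atom, and C7 has two double bonds, one to that carbon and one to O3. In `C[C:6](Cl)=[C:9]=O` the reacting carbon C6 carries a methyl group and a chlorine atom, and its double-bonded neighbour C9 holds a terminal oxygen atom. The step as drawn is `COC=[C:7]=[O:3].C[C:6](Cl)=[C:9]=O>>CO/C=[C:7]1/[O:3][C:9](=O)[C@:6]1(C)Cl`. As drawn, from left to right, this step is a [2+2] cycloaddition of two ketenes to a 4-alkylidene beta-lactone (the diketene type). Each molecule is a ketene, a chain of two carbons and an oxygen held by two adjacent double bonds. The methoxy-bearing ketene reacts through the carbon-oxygen double bond between C7 and O3, and the chlorine-bearing ketene reacts through the carbon-carbon double bond between C6 and C9. Two bonds form, and each joins an atom of one molecule to an atom of the other. The new bond C6-C7 links the carbon bearing methyl and chlorine to the inner carbon of the methoxy-bearing ketene. The new bond C9-O3 links the inner carbon of the chlorine-bearing ketene to the oxygen of the methoxy-bearing ketene. C6-C9 drops to a single bond, and C7-O3 drops to a single bond. The product `CO/C=[C:7]1/[O:3][C:9](=O)[C@:6]1(C)Cl` contains a new ring of four members, made up of C6, C7, O3 and C9. In it, C7 bears an exocyclic double bond to the methoxy-bearing carbon, C9 bears a carbonyl oxygen, and C6 is a quaternary carbon drawn with a defined configuration. Barriers from the separated molecules, in electronic energy, in the gas phase, on geometries optimised at B3LYP-D3(BJ)/def2-SVP. The barrier of this step: 14.7 kcal/mol at M06-2X/def2-TZVP; 14.0 kcal/mol at ωB97M-V/def2-TZVP; the move, -0.7 kcal/mol. In its class, 266 steps computed alike, the same change comes to -0.9 kcal/mol in the median and to between -1.8 kcal/mol and -0.3 kcal/mol in eight of ten: this step lies inside that span. In eight of ten or more of these steps the class's median, added to the barrier at M06-2X/def2-TZVP, gave the barrier at ωB97M-V/def2-TZVP to within 0.9 kcal/mol: on a next step of the class computed alike allow for that much. On this step itself 14.7 kcal/mol with the median added gives 13.8 kcal/mol, 0.2 kcal/mol from the 14.0 kcal/mol at ωB97M-V/def2-TZVP: within that allowance.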